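Start with the bonds that have to be made and broken, and read them off the atom labels in `C/[N+:4]([O-:2])=[CH:8]/C1CC1.NC(=O)[CH:1]=[CH2:7]>>C[N:4]1[O:2][CH2:7][C@@H:1](C(N)=O)[C@@H:8]1C1CC1`. As drawn, from left to right, this step is a 1,3-dipolar cycloaddition of a nitrone to an alkene. Which bonds are new on the product side? C8-C1 forms, and O2-C7 forms. And what is lost? C8-N4 drops to a single bond, and C1-C7 drops to a single bond; no atom parts from a neighbour outright. Now the molecules. On the left you have the nitrone: N4 carries a methyl group and a formal positive charge, O2 carries the formal negative charge, and C8 bears a cyclopropyl group and one hydrogen. Its partner is a terminal alkene: C1 carries a carbamoyl group and one hydrogen, and C7 is a methylene end. What do you get on the right? You get a saturated five-membered ring with nitrogen and oxygen next to each other, an isoxazolidine. In that product the formal charges are gone, and C1 and C8 are drawn as stereocentres with a defined configuration. Reaction energies are differences between the separate, relaxed molecules of the two sides; the geometries come from B3LYP-D3(BJ)/def2-SVP and stay the same at both levels; the energies are electronic, in the gas phase. From M06-2X/def2-TZVP to ωB97M-V/def2-TZVP this step's reaction energy goes from -31.8 kcal/mol to -33.6 kcal/mol, a shift of -1.8 kcal/mol. For this class (482 counted steps), the median shift is -1.6 kcal/mol, with eight of ten between -2.5 kcal/mol and -0.8 kcal/mol; this step, one of those counted, lies inside that span. For a further step of this class, the estimate of the reaction energy at ωB97M-V/def2-TZVP is the value at M06-2X/def2-TZVP less 1.6 kcal/mol, usually to within 0.9 kcal/mol, that span's farthest reach from its median; it is the shift's spread that the margin measures: how near either level comes to the true value is another matter. This step by the rule: -31.8 kcal/mol less 1.6 kcal/mol comes to -33.4 kcal/mol, against -33.6 kcal/mol at ωB97M-V/def2-TZVP; 0.2 kcal/mol apart, inside the margin.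

How often such an estimate holds was counted on some computed cases of the class; for further cases it may hold less often.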